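`COC(=O)CC[C:6](=[O:4])[CH2:2][SiH3:3]>>COC(=O)CC[C:6]([O:4][SiH3:3])=[CH2:2]`

`FC(F)C[C:6](=[O:4])[CH2:2][SiH3:3]>>FC(F)C[C:6]([O:4][SiH3:3])=[CH2:2]`

One class holds both reactions shown: taken from left to right as drawn, either one is a 1,3-shift of a silyl group from carbon to oxygen.

One group is swapped between the two drawings: the (methoxycarbonyl)methyl member carries a (methoxycarbonyl)methyl group where the difluoromethyl member carries a difluoromethyl group. Everything else I need from the drawings applies to both members. On the left-hand side stands a ketone: C6 is the carbonyl carbon, double-bonded to O4, and it also holds C2, a methylene carbon bearing the silyl group through Si3. On the right-hand side stands a silyl enol ether: C2 is a terminal methylene end double-bonded to C6, and the silyl group sits on O4. The right-hand side has a bond that the left-hand side lacks: Si3-O4 forms. The bond it has lost is Si3-C2, which breaks. C2-C6 rises to a double bond, and C6-O4 drops to a single bond. The swapped group sits further off from the atoms whose bonds change. On each side, C6 holds an unlabelled methylene carbon, and that carbon holds the group, whose point of attachment lies two bonds from C6.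

Structures are not part of the comparison: reactants and products are those optimised at B3LYP-D3(BJ)/def2-SVP for both levels; lower means further towards the negative; at 1.0 kcal/mol or less apart, two reaction energies are too close to call; either member's reaction energy is a difference between the reactant and the product, each at its lowest located minimum: right-hand side less left-hand side; the reaction energies compared are electronic ones, for the gas phase.

The reaction energies at M06-2X/def2-TZVP are -9.5 kcal/mol (the (methoxycarbonyl)methyl member) and -11.1 kcal/mol (the difluoromethyl member); the difluoromethyl member's reaction energy is the lower of the two, by 1.6 kcal/mol.

At ωB97M-V/def2-TZVP the (methoxycarbonyl)methyl member shows a reaction energy of -6.0 kcal/mol, the difluoromethyl member one of -8.0 kcal/mol, so that the difluoromethyl member lies 2.0 kcal/mol lower.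

The difference, the difluoromethyl member's reaction energy less the (methoxycarbonyl)methyl member's, is what a formal exchange would cost or give: the difluoromethyl member's reaction forwards together with the (methoxycarbonyl)methyl member's backwards.

Putting ωB97M-V/def2-TZVP in place of M06-2X/def2-TZVP shifts the (methoxycarbonyl)methyl member's reaction energy by +3.5 kcal/mol and the difluoromethyl member's by +3.1 kcal/mol; the difference between the two changes by 0.4 kcal/mol, from -1.6 kcal/mol to -2.0 kcal/mol.

For 196 counted pairs from 185 reactions of the class, a reaction energy shifts by 3.0 kcal/mol in the median, a difference by 0.3 kcal/mol (sizes only); eight in ten differences change by 0.6 kcal/mol at most; 144 pairs can be ranked at M06-2X/def2-TZVP, and at ωB97M-V/def2-TZVP the ranking is unchanged in 134, reversed in none and lost, as too close, in 10; this pair is one of the pairs counted for the class.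

Looking ahead to the next pair of this class, the difference at ωB97M-V/def2-TZVP can be put equal to the one at M06-2X/def2-TZVP, a rule that is off by 0.6 kcal/mol or less eight times out of ten; of the 144 ranked pairs the ranking survives in 134; single reaction energies are shifted at least twice as much, 3.0 kcal/mol against 0.3 kcal/mol in the median; the 0.6 kcal/mol reflects how the differences scatter, not how accurate either level is.

In this pair the difference changes by 0.4 kcal/mol, within the rule's 0.6 kcal/mol; at M06-2X/def2-TZVP as at ωB97M-V/def2-TZVP, the lower reaction energy belongs to the difluoromethyl member.

How often such an estimate holds was counted on some computed cases of the class; for further cases it may hold less often.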